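Notes on `CC[C:3](C)=[N+:1]=[N-:4].c1coc(C[C:7]#[CH:6])n1>>CC[C@:3]1(C)[N:1]=[N:4][C:7](Cc2ncco2)=[CH:6]1`. C3 carries a methyl and an ethyl group and is the carbon end of the diazo group, with N1 in the middle and N4 as its terminal nitrogen. C6 is the alkyne terminus with its hydrogen, and C7 carries a methylene group that leads to the oxazole ring. As drawn, two bonds form, C3-C6 and N4-C7, and a ring of five atoms closes; C3-N1 drops to a single bond and C6-C7 to a double bond.

The step drawn here, read from left to right, is a 1,3-dipolar cycloaddition of a diazo compound to an alkyne.

The forecaster judged the alkyne essentially unactivated. It reasoned that the methylene group would keep the oxazole ring from conjugating with the triple bond. The alkyne would also have to bend out of linearity on the way up. The two alkyl groups on C3 should get in the way of the approach. One would then expect a barrier somewhat above that of a monosubstituted diazo compound with an activated alkyne. The forecaster expected the step to run downhill, since two new sigma bonds would replace the triple bond and the cumulated system. It thought that the product ring would miss the gain open to a tautomerizable product. The quaternary carbon should cost a little as well.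

How high is the climb? Here the level is ωB97M-V/def2-TZVP//B3LYP-D3(BJ)/def2-SVP in the gas phase, energies are told in electronic energy and a barrier is measured from the separated molecules, save where something else is named. The calculation puts the saddle point at an 11.2 kcal/mol barrier above the separated molecules, in electronic energy at ωB97M-V/def2-TZVP//B3LYP-D3(BJ)/def2-SVP in the gas phase. The blind forecast of 19.0 kcal/mol for the barrier in electronic energy above the separated molecules at ωB97M-V/def2-TZVP//B3LYP-D3(BJ)/def2-SVP in the gas phase was 7.8 kcal/mol too high.

Now the kinds of energy, starting from that bare electronic value. With zero-point energy the climb comes out as a 12.1 kcal/mol barrier above the separated molecules, in electronic energy with zero-point energy at ωB97M-V/def2-TZVP//B3LYP-D3(BJ)/def2-SVP in the gas phase. Enthalpy comes next, with an 11.7 kcal/mol barrier above the separated molecules, in enthalpy at ωB97M-V/def2-TZVP//B3LYP-D3(BJ)/def2-SVP in the gas phase. Free energy brings a 24.6 kcal/mol barrier above the separated molecules, in free energy (harmonic, 1 atm) at ωB97M-V/def2-TZVP//B3LYP-D3(BJ)/def2-SVP in the gas phase. The Grimme treatment of the low modes brings a 25.6 kcal/mol barrier above the separated molecules, in free energy (low modes after Grimme, 1 atm) at ωB97M-V/def2-TZVP//B3LYP-D3(BJ)/def2-SVP in the gas phase.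

The standard state of a free energy for dissolved species is the reference concentration at which every species is counted, unit molarity, where a gas is counted at unit pressure. On that reference the harmonic treatment has a 22.8 kcal/mol barrier above the separated molecules, in free energy (harmonic, 1 M) at ωB97M-V/def2-TZVP//B3LYP-D3(BJ)/def2-SVP in the gas phase. The Grimme treatment on the same reference has a 23.7 kcal/mol barrier above the separated molecules, in free energy (low modes after Grimme, 1 M) at ωB97M-V/def2-TZVP//B3LYP-D3(BJ)/def2-SVP in the gas phase.

Same geometries, other levels: on the geometries optimised at B3LYP-D3(BJ)/def2-SVP, the saddle point's and those of the minima on both sides, the barrier in electronic energy above the separated molecules in the gas phase comes to 8.2 kcal/mol at B3LYP-D3(BJ)/def2-SVP, 10.3 kcal/mol at B3LYP-D3(BJ)/def2-TZVP, 10.9 kcal/mol at M06-2X/6-311+G(d,p), 11.1 kcal/mol at ωB97X-D/def2-SVP and 11.2 kcal/mol at ωB97M-V/def2-TZVP. Measured against the geometry's own level, from B3LYP-D3(BJ)/def2-SVP to B3LYP-D3(BJ)/def2-TZVP//B3LYP-D3(BJ)/def2-SVP the barrier, counted from the separated molecules, rises by 2.1 kcal/mol; both barriers are in electronic energy in the gas phase. Next, from B3LYP-D3(BJ)/def2-SVP to M06-2X/6-311+G(d,p)//B3LYP-D3(BJ)/def2-SVP the barrier, counted from the separated molecules, rises by 2.7 kcal/mol; both barriers are in electronic energy in the gas phase. Then, from B3LYP-D3(BJ)/def2-SVP to ωB97X-D/def2-SVP//B3LYP-D3(BJ)/def2-SVP the barrier, counted from the separated molecules, rises by 2.9 kcal/mol; both barriers are in electronic energy in the gas phase.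

Where does the step lead? The path ends at a -56.6 kcal/mol reaction energy between the minima at the two ends of the path, in electronic energy at ωB97M-V/def2-TZVP//B3LYP-D3(BJ)/def2-SVP in the gas phase. The geometry's own level has a -51.0 kcal/mol reaction energy between the minima at the two ends of the path, in electronic energy at B3LYP-D3(BJ)/def2-SVP in the gas phase. The step also shows a -62.1 kcal/mol reaction energy between the separate, relaxed molecules of the two sides, in electronic energy at ωB97M-V/def2-TZVP//B3LYP-D3(BJ)/def2-SVP in the gas phase. The blind forecast of -47.0 kcal/mol for the reaction energy in electronic energy between the separate, relaxed molecules of the two sides at ωB97M-V/def2-TZVP//B3LYP-D3(BJ)/def2-SVP in the gas phase was 15.1 kcal/mol too high.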